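`COC(=O)C[C:1]#[N+:2][S-:9].CO[C:3](C)=[CH2:7]>>COC(=O)C[C:1]1=[N:2][S:9][C@@:3](C)(OC)[CH2:7]1`

`CCC[C:1]#[N+:2][S-:9].CO[C:3](C)=[CH2:7]>>CCC[C:1]1=[N:2][S:9][C@@:3](C)(OC)[CH2:7]1`

Read from left to right, both reactions drawn here are of one class: each is a 1,3-dipolar cycloaddition of a nitrile sulfide to an alkene.

The single change between the two structures is the group on C1: a (methoxycarbonyl)methyl group in the (methoxycarbonyl)methyl member, a propyl group in the propyl member. C1 gains a bond in the reaction, and the changed group stands directly on it. In both members the nitrile sulfide has C1 triply bonded to N2, with a formal positive charge on N2, and N2 bonded to S9, with a formal negative charge on S9. The alkene is the same molecule in both: C3 bears a methoxy group and a methyl group, and a double bond joins it to the methylene end C7. In each reaction C1-C7 forms and S9-C3 forms, and no bond is drawn as breaking. C7-C3 drops to a single bond, and C1-N2 is drawn as a double bond in the product. Each product is a five-membered ring holding adjacent nitrogen and sulfur atoms. Within it, S9 is bonded to N2 and C3, C7 is a methylene between C3 and C1, C3 keeps its methoxy and methyl groups, and C1 keeps the changed group.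

The zero of both barriers is the separated molecules; two barriers that lie 1.0 kcal/mol or less apart count as too close to call; the kind of energy and the medium stay the same throughout: electronic energy, in the gas phase; each structure is the one optimised at B3LYP-D3(BJ)/def2-SVP, whatever the level of its energy.

At B3LYP-D3(BJ)/def2-SVP one finds a barrier of 2.5 kcal/mol for the (methoxycarbonyl)methyl member and of 5.6 kcal/mol for the propyl member: the (methoxycarbonyl)methyl member has the lower one, by 3.1 kcal/mol.

The barriers at B3LYP-D3(BJ)/def2-TZVP are 6.4 kcal/mol for the (methoxycarbonyl)methyl member and 9.1 kcal/mol for the propyl member: the (methoxycarbonyl)methyl member has the lower one, by 2.7 kcal/mol.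

The barriers move by +3.9 kcal/mol for the (methoxycarbonyl)methyl member and by +3.5 kcal/mol for the propyl member between B3LYP-D3(BJ)/def2-SVP and B3LYP-D3(BJ)/def2-TZVP; the propyl member's barrier less the (methoxycarbonyl)methyl member's makes a gap of +3.1 kcal/mol before the change and of +2.7 kcal/mol after, a move of 0.4 kcal/mol.

Across 522 counted pairs of 364 reactions in this class, the same change of level moves a barrier by 2.7 kcal/mol in the median and a pair's gap by 0.4 kcal/mol, sizes without sign; eight of ten gaps move by 0.8 kcal/mol or less; the order that is called at B3LYP-D3(BJ)/def2-SVP, in 284 pairs, stands at B3LYP-D3(BJ)/def2-TZVP in 254, is turned round in none and is too close to call in 30; the count holds this pair too.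

For a further pair of this class, the estimate of the gap at B3LYP-D3(BJ)/def2-TZVP is the gap at B3LYP-D3(BJ)/def2-SVP, to within 0.8 kcal/mol in eight cases of ten; the barriers themselves move at least twice as far: 2.7 kcal/mol in the median against 0.4 kcal/mol; these numbers are on the change of level alone, not on how true either level is.

For this pair the gap's move is 0.4 kcal/mol: within the 0.8 kcal/mol of eight in ten; the order of the two holds, with the (methoxycarbonyl)methyl member the lower at B3LYP-D3(BJ)/def2-SVP as at B3LYP-D3(BJ)/def2-TZVP.

How often such an estimate holds was counted on some computed cases of the class; for further cases it may hold less often.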